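Both reactions start from the same partner, `[BH3-:9][NH2+:6]C1CC1`, with a cyclopropyl group on N6. The aldehydes are what differ: `COC([CH:2]=[O:1])OC` carries the dimethoxymethyl group on C2, and `N#Cc1cccc(C=O)c1` carries the 3-cyanophenyl group there. Drawn with labels, the first reaction is `C1CC1[NH2+:6][BH3-:9].COC(OC)[CH:2]=[O:1]>>C1CC1[NH:6][BH2:9].COC(OC)[CH2:2][OH:1]`. H9 passes from B9 to C2, and H6 passes from N6 to O1. H9-C2 and H6-O1 form, B9-H9 and H6-N6 break, and C2-O1 drops to a single bond. The varied group stands on C2, an atom that gains a bond, and the second reaction differs from the first in that group alone.

What should that change do to the barrier? The forecaster reasoned that the barrier would depend on how electron-poor C2 would be and on the carbonyl stabilization lost on the way to a tetrahedral carbon. It reasoned that the 3-cyanophenyl member would give up conjugation between ring and carbonyl. The meta cyano group should help only through an inductive pull across the ring. The dimethoxymethyl member should have no conjugation to lose, and its two oxygens should pull strongly on C2 through the neighbouring carbon. One of those oxygens might also sit near the ammonium proton and organize the cyclic arrangement. The forecaster expected the dimethoxymethyl member to have the lower barrier, and it guessed a size for the gap.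

Unless something else is named, an energy here is an electronic energy at ωB97M-V/def2-TZVP on geometries from B3LYP-D3(BJ)/def2-SVP in the gas phase and a barrier is counted from the separated molecules. On the direction of the effect, the blind forecast that the dimethoxymethyl member would have the lower barrier holds: the barrier in electronic energy above the separated molecules at ωB97M-V/def2-TZVP//B3LYP-D3(BJ)/def2-SVP in the gas phase for the 3-cyanophenyl member, 4.3 kcal/mol, is higher than that for the dimethoxymethyl member, 0.2 kcal/mol. The blind forecast of 2.0 kcal/mol for the gap by which the dimethoxymethyl member would lie below the other, both barriers taken in electronic energy above the separated molecules at ωB97M-V/def2-TZVP//B3LYP-D3(BJ)/def2-SVP in the gas phase, came out 2.1 kcal/mol too small. In the calculation, the barrier in electronic energy above the separated molecules at ωB97M-V/def2-TZVP//B3LYP-D3(BJ)/def2-SVP in the gas phase of the 3-cyanophenyl member lies 4.1 kcal/mol above that of the dimethoxymethyl member.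

What do the two transition states look like? The optimised structure of the first has 1.43 Å for H6-O1 and 1.41 Å for H9-C2 and 1.11 Å for H6-N6 and 1.36 Å for B9-H9 at the transition state of the dimethoxymethyl member. The second has 1.39 Å for H6-O1 and 1.39 Å for H9-C2 and 1.14 Å for H6-N6 and 1.38 Å for B9-H9 at the transition state of the 3-cyanophenyl member.

The bond orders are of Wiberg's kind, in the IAO basis and the charges are IAO charges, at B3LYP-D3(BJ)/def2-SVP. Beginning at C2, where the group sits, the two members are about the same in the H9-C2 distance, the H6-N6 distance, the B9-H9 distance, the charge on H6, the charge on N6, the charge on B9, the charge on H9, the charge on C2 and the charge on O1, all at the transition state. That leaves the bond at O1: H6-O1 at the transition state of the dimethoxymethyl member, 1.43 Å, is longer than that bond at the transition state of the 3-cyanophenyl member, 1.39 Å.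

How evenly do the four bonds change? Around H9, at the transition state of the dimethoxymethyl member, H9-C2 is further along than H6-O1, and at the transition state of the dimethoxymethyl member, B9-H9 and H9-C2 are about equally far along. Around H6, H6-O1 and H6-N6 are about equally far along at the transition state of the dimethoxymethyl member. Turning to the other structure, at the transition state of the 3-cyanophenyl member, H9-C2 is further along than H6-O1, and at the transition state of the 3-cyanophenyl member, B9-H9 and H9-C2 are about equally far along. Around H6 there, at the transition state of the 3-cyanophenyl member, H6-O1 and H6-N6 are about equally far along. Along the path as a whole, the transition state is early in both members.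

Where does each step end? The reaction energy in electronic energy between the separate, relaxed molecules of the two sides at ωB97M-V/def2-TZVP//B3LYP-D3(BJ)/def2-SVP in the gas phase for the 3-cyanophenyl member, -20.8 kcal/mol, is higher than that for the dimethoxymethyl member, -28.0 kcal/mol.

One more pair of barriers remains: the barrier in electronic energy above the separated molecules at B3LYP-D3(BJ)/def2-SVP in the gas phase for the 3-cyanophenyl member, -1.3 kcal/mol, is higher than that for the dimethoxymethyl member, -7.9 kcal/mol.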